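Which bonds change in this step of a single molecule, and how high is its barrier? In the reactant `[H]/[N:3]=[C:4](/C)[C:8](C)(N)[OH:7]`, a methyl group sits on C4, which is joined by a double bond to N3, and N3 bears one hydrogen; the neighbouring C8 carries a methyl group, an amino group and the hydroxyl group of O7. The product is `C[C:4]1([OH:7])[NH:3][C:8]1(C)N`. In this step, as in every member of its class, a carbon-nitrogen bond forms, a carbon-oxygen bond forms, a carbon-oxygen bond breaks and a carbon-nitrogen double bond becomes a single bond; the members are steps that start from one molecule, all from a public data set and recomputed here. For the class it counts which bonds change and which of them share an atom, nothing else in the molecule; no member has more than 9 non-hydrogen atoms. The reactant is an open chain with no ring, and C4 and C8 are bonded to each other. Neither of these two carbons bears a hydrogen. In the same step C8-N3 forms, C4-O7 forms, C8-O7 breaks and C4-N3 drops to a single bond. At the saddle point the reacting atoms form a ring of four atoms. New in the product is a three-membered ring of C4, N3 and C8, in which N3 bears its hydrogen. C4 now bears the hydroxyl group beside its methyl group, and C8 is left with its methyl and amino groups. The geometries come from B3LYP-D3(BJ)/def2-SVP; the barriers, electronic energies in the gas phase, count from the minimum at the reactant end of the path. From M06-2X/def2-TZVP to ωB97M-V/def2-TZVP this step's barrier goes from 58.1 kcal/mol to 56.0 kcal/mol: by -2.1 kcal/mol. The class's own record, 74 steps computed alike: a median move of -2.6 kcal/mol, eight of ten from -3.7 kcal/mol to -1.8 kcal/mol: this step lies inside that span. The barrier at ωB97M-V/def2-TZVP of a next step computed alike is estimated by its barrier at M06-2X/def2-TZVP with the class's median added, give or take 1.1 kcal/mol: in the class itself that held for eight of ten or more of the steps. Two distances for this step: 2.1 kcal/mol between its barriers at M06-2X/def2-TZVP and at ωB97M-V/def2-TZVP as they stand, 0.5 kcal/mol once the median is added (55.5 kcal/mol): the latter is within the allowance. This step is one of the 74 steps counted.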